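`CCC[C:8](=[CH2:4])[CH2:1][B-:3](F)(F)[N+:7](C)=[CH2:2]>>CCC[C:8]([CH2:4][CH2:2][N:7](C)[B:3](F)F)=[CH2:1]`

`C[N+:7]([B-:3](F)(F)[CH2:1][C:8](c1cccc(C#N)c1)=[CH2:4])=[CH2:2]>>C[N:7]([B:3](F)F)[CH2:2][CH2:4][C:8](c1cccc(C#N)c1)=[CH2:1]`

The two reactions shown share their class: either one, taken from left to right as drawn, is a transfer of the allyl group from boron to the imine carbon within the adduct of an allylborane with an imine, over a ring of six, giving an aminoborane.

The single change between the two structures is one group: a propyl group in the propyl member, a 3-cyanophenyl group in the 3-cyanophenyl member. The left-hand side of each reaction is one molecule, the adduct. In it B3 carries two fluorine atoms and is bonded to C1 and N7, and it bears a formal negative charge. N7 carries a methyl group and a formal positive charge, and it is doubly bonded to the methylene carbon C2. C1 is joined to C8, which is doubly bonded to the terminal methylene carbon C4. The right-hand side of each reaction is again one molecule, the aminoborane, and it has no formal charges. It has a new bond, C4-C2, and C1-B3 is gone. C8-C1 rises to a double bond, which makes C1 the terminal methylene carbon. C4-C8 drops to a single bond, and N7-C2 drops to a single bond. C8 thus ends a chain that runs through C4 and C2 to N7, and B3 stays on N7. On each side the varied group is bonded to C8, an atom next to C1 and C4. In the 3-cyanophenyl member a ring carbon makes that bond, and the cyano group stands meta to it.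

Gas phase and electronic energy are common to the four reaction energies; for both members the reaction energy is taken between the reactant and the product, each at its lowest located minimum, right-hand side less left-hand side; a difference of 1.0 kcal/mol or less is too close to call; above that, the lower reaction energy is the more negative or less positive one; the structures of reactants and products were optimised once, at B3LYP-D3(BJ)/def2-SVP, and both levels use them.

Taken at M06-2X/def2-TZVP, the reaction energy is -25.5 kcal/mol in the propyl member's case and -24.0 kcal/mol in the 3-cyanophenyl member's; the difference comes to 1.5 kcal/mol, and the lower value belongs to the propyl member.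

The propyl member's reaction energy at ωB97M-V/def2-TZVP amounts to -24.7 kcal/mol, the 3-cyanophenyl member's to -23.8 kcal/mol; neither is named as the lower, since 0.9 kcal/mol is too close to call.

Subtracting the propyl member's reaction energy from the 3-cyanophenyl member's gives the energy of a formal exchange: the 3-cyanophenyl member's reaction forwards, the propyl member's backwards.

From M06-2X/def2-TZVP to ωB97M-V/def2-TZVP, +0.8 kcal/mol is the shift of the propyl member's reaction energy and +0.2 kcal/mol that of the 3-cyanophenyl member's; the difference was +1.5 kcal/mol and becomes +0.9 kcal/mol: a change of 0.6 kcal/mol.

In this class, where 182 pairs of 134 reactions are counted, this change of level shifts a reaction energy by 0.3 kcal/mol and the difference within a pair by 0.2 kcal/mol, median sizes; in eight pairs out of ten the difference changes by at most 0.3 kcal/mol; ranking is possible at M06-2X/def2-TZVP for 128 pairs: at ωB97M-V/def2-TZVP the ranking comes out the same in 113, opposite in none, too close to call in 15; this pair is one of the pairs counted for the class.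

For one more pair from the class, the difference at M06-2X/def2-TZVP is kept as the estimate at ωB97M-V/def2-TZVP, with 0.3 kcal/mol either way covering eight cases out of ten; in 113 of the 128 ranked pairs the lower member stays the same; for a single reaction energy the median shift is 0.3 kcal/mol: above a difference's 0.2 kcal/mol, yet under twice that; the 0.3 kcal/mol reflects how the differences scatter, not how accurate either level is.

This pair: a change of 0.6 kcal/mol in the difference, outside the 0.3 kcal/mol that covers eight pairs in ten; at M06-2X/def2-TZVP the lower reaction energy belongs to the propyl member; at ωB97M-V/def2-TZVP the call is too close.

How often such an estimate holds was counted on some computed cases of the class; for further cases it may hold less often.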